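`C[NH:3][CH2:6][C:4](N)=O.[O:9]=[CH2:8]`

Notes on this step. N3 carries a methyl group and one hydrogen, H3, and its third neighbour is the methylene carbon C6. C6 in turn holds the carboxamide carbon C4, which bears the carbonyl oxygen and an amino group. The partner is formaldehyde, with O9 doubly bonded to C8 and only two further hydrogens on C8. As drawn: `C[NH:3][CH2:6][C:4](N)=O.[O:9]=[CH2:8]>>C[N:3]([C:4](N)=O)[CH2:6][O:9][CH3:8]`.

Reading the two sides against each other: H3 moves from N3 to C8, so N3-H3 breaks and C8-H3 forms. C4 moves from C6 to N3, so C6-C4 breaks and N3-C4 forms. C6 takes up O9, so C6-O9 forms, and C8-O9 drops to a single bond. On the right, O9 links C6 to C8, and C4 has two nitrogens on it. At the transition state the reacting atoms form a ring of six atoms.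

The forecaster reasoned that so many bonds changing at one transition state should cost more than any ordinary step of an amine with an aldehyde. It reasoned that the lone pair on N3 would reach for C4 as the natural opening motion. C6-C4 should lengthen only once N3-C4 is partly made. The hydride transfer to C8 and the closure of C6-O9 were expected to trail, so the path should run in two stages. The forecaster judged that the bonds gained and lost would roughly balance, so the transition state should sit near the middle of the path.

On to the path. Energies are given in electronic energy at B3LYP-D3(BJ)/def2-SVP in the gas phase, unless something else is named, and a barrier is counted from the complex of the two partners. By bond order is meant the Wiberg bond order in the IAO basis. Two atoms to watch are H3 and C4. Around them, at 3% of the stretch of the path in which the bonds change the electronic energy at B3LYP-D3(BJ)/def2-SVP in the gas phase is 44.1 kcal/mol above the complex of the two partners, with C8-H3 at 1.74 Å (bond order 0.07), N3-C4 at 2.06 Å (0.09), C6-O9 at 2.29 Å (0.05), N3-H3 at 1.03 Å (0.84), C6-C4 at 1.61 Å (0.87).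

Where on the path is the saddle point? The transition state comes at 35% of the stretch of the path in which the bonds change. The blind forecast that the transition state would be central holds: the several forming and breaking bonds have made 52% of their change in bond order at the transition state, on average: by that measure (under 40% early, over 60% late) it is central; where it lies on the way, in per cent of the stretch, is another measure.

How high is it? The calculation gives a barrier of 98.8 kcal/mol in electronic energy above the complex of the two partners at ωB97M-V/def2-TZVP//B3LYP-D3(BJ)/def2-SVP in the gas phase. Beside it stands a barrier of 91.7 kcal/mol in electronic energy above the complex of the two partners at B3LYP-D3(BJ)/def2-SVP in the gas phase. The blind forecast of 65.0 kcal/mol for the barrier in electronic energy above the complex of the two partners at B3LYP-D3(BJ)/def2-SVP in the gas phase was 26.7 kcal/mol too low.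

Do the bonds change together or one after the other? Along the path N3-H3 changes before N3-C4, and along the path C8-H3 changes before C6-O9. So the forecast that the transfer of H3 would trail N3-C4 does not hold. For the overall shape of the path, the blind forecast that the path would run in two stages does not hold: along the path the bonds change in one stage. As to C4 and its two neighbours, the forecast that N3-C4 would change before C6-C4 along the path has the numbers leaning against it: the bond orders late on the path put C6-C4 ahead, though not by enough on every measure for a firm call.

Now to C6-O9 and N3-C4: at 77% of the stretch of the path in which the bonds change the electronic energy at B3LYP-D3(BJ)/def2-SVP in the gas phase is 38.2 kcal/mol above the complex of the two partners, with C8-H3 at 1.10 Å (bond order 0.92), N3-C4 at 1.67 Å (0.78), C6-O9 at 1.69 Å (0.82), N3-H3 at 2.02 Å (0.03), C6-C4 at 2.15 Å (0.06).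

At 77% of that stretch the path is not yet at its end: the energy there lies 55.3 kcal/mol above the minimum at the product end of the path. The step has a reaction energy in electronic energy between the minima at the two ends of the path at B3LYP-D3(BJ)/def2-SVP in the gas phase that comes to -17.1 kcal/mol.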